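What the forecaster could see in this case was limited to the structures, the bonds that change, the level and the medium; what it could not see was any number from the calculation. A discussion of the case therefore starts where it started, with the reaction as drawn: `C/C(F)=C(/[NH3+:6])[O-:3].[OH2:5]>>C/C(F)=C(/[NH2:6])[OH:3].[OH2:5]`.

As drawn, from left to right, this step is a proton transfer step of an addition of a nitrogen nucleophile to a heterocumulene (the proton moves in the zwitterion over one relay molecule).

Partner A is `C/C(F)=C(/[NH3+:6])[O-:3]`, which bears O3, H6 and N6, and partner B is `[OH2:5]`, which bears O5 and H5. In partner A, N6 bears a positive formal charge and O3 a negative one, and both sit on the same carbon. That carbon is doubly bonded to a second carbon, which bears fluorine and a methyl group. Two bonds form, H6-O5 and O3-H5, and two break, H6-N6 and O5-H5. H6 thus passes from N6 to O5, H5 passes from O5 to O3, and the product derived from partner A carries no formal charge.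

The forecaster reasoned that a direct passage of H6 from N6 to O3 would be geometrically poor, and that partner B should bridge the two ends. It expected a cyclic relay in which both protons would move in one motion. The forecaster thought that O3 should accept a proton readily and that N6 should give one up readily. It expected the neutralisation of the two charges to be strongly favourable. It reasoned that O3 and N6 should already be in contact with partner B in the complex, so that little reorganisation would be needed. The forecaster concluded that the barrier should be low and that the transition state should be early. It expected H5 to have moved only partly from O5 toward O3 at that point. The forecaster expected O5-H5 to be stretched modestly and O3-H5 to be still long.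

The optimised structures speak to the lengths. Along the bond that H5 leaves, the calculation finds O5-H5 measuring 1.00 Å at the reactant end of the path and O5-H5 measuring 1.32 Å at the transition state. The forecast of 1.15 Å for O5-H5 was 0.17 Å too short. For the oxygen that receives H5, the path gives O3-H5 measuring 0.99 Å at the product end of the path and O3-H5 measuring 1.13 Å at the transition state. The forecast of 1.30 Å for O3-H5 was 0.17 Å too long.

The other proton, H6, completes the geometry. The bond it leaves shows H6-N6 measuring 1.04 Å at the reactant end of the path and H6-N6 measuring 1.16 Å at the transition state. The bond it makes comes in with H6-O5 measuring 1.40 Å and H6-O5 measuring 0.98 Å at the product end of the path. H6-O5 at the transition state, 1.40 Å, is longer than O3-H5, 1.13 Å.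

Bond orders put the same atoms on a second scale. The charges are IAO charges and the bond orders are of Wiberg's kind, in the IAO basis, at B3LYP-D3(BJ)/ma-def2-SVP (with p functions on hydrogen). On that scale, the bond order of H6-O5 at the transition state, 0.30, is smaller than that of O3-H5, 0.52, and the bond order of H6-N6 at the transition state, 0.59, is larger than that of O5-H5, 0.36. The same quantities can also be expressed as progress between the two ends of the path. At H5, O3-H5 has made 62% of its change in bond order at the transition state, and O5-H5 has made 59% of its change in bond order. At H6, H6-O5 has made 33% of its change in bond order, and H6-N6 has made 30% of its change in bond order. Across the relay, the four forming and breaking bonds have made 46% of their change in bond order on average. Regarding where the saddle point lies, the blind forecast that the transition state would be early does not hold: the saddle point is central.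

For the path as a whole, the path runs in one stage. Proton by proton, along the path H6-O5 and H6-N6 change together, and along the path O3-H5 and O5-H5 change together.

Charge moves between the partners as well. Partner A has given up 0.16 e of charge at the transition state, and partner B has taken up 0.16 e of charge at the transition state. In the frontier orbitals, the gap from the HOMO of partner A to the LUMO of partner B at B3LYP-D3(BJ)/ma-def2-SVP (with p functions on hydrogen), 6.4 eV, is smaller than the gap from the HOMO of partner B to the LUMO of partner A at B3LYP-D3(BJ)/ma-def2-SVP (with p functions on hydrogen), 8.8 eV.

The remaining question is the energy. Unless something else is named, an energy here is an electronic energy at B3LYP-D3(BJ)/def2-TZVP on geometries from B3LYP-D3(BJ)/ma-def2-SVP (with p functions on hydrogen) in a conductor-like polarizable continuum model of water, and a barrier is counted from the complex of the two partners; the geometries were optimised in that medium too. Reaching the saddle point requires both partners to change shape, and the cost of that change comes next: the electronic distortion energy of partner A at B3LYP-D3(BJ)/ma-def2-SVP (with p functions on hydrogen) in a conductor-like polarizable continuum model of water, 11.4 kcal/mol, is smaller than that of partner B, 37.9 kcal/mol. Set against that cost is an electronic interaction energy of -48.0 kcal/mol between the two distorted partners at the transition state at B3LYP-D3(BJ)/ma-def2-SVP (with p functions on hydrogen) in a conductor-like polarizable continuum model of water.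

The height of the step closes the account. The barrier in electronic energy above the complex of the two partners in a conductor-like polarizable continuum model of water, always with the saddle point and the minima on both sides as optimised at B3LYP-D3(BJ)/ma-def2-SVP (with p functions on hydrogen), comes to 8.5 kcal/mol at B3LYP-D3(BJ)/ma-def2-SVP (with p functions on hydrogen), 7.5 kcal/mol at PBE0-D3(BJ)/def2-TZVP, 9.4 kcal/mol at ωB97M-V/def2-TZVP, 10.0 kcal/mol at ωB97X-D/def2-TZVP and 9.2 kcal/mol at B3LYP-D3(BJ)/def2-TZVP. The blind forecast of 5.0 kcal/mol for the barrier in electronic energy above the complex of the two partners at B3LYP-D3(BJ)/def2-TZVP//B3LYP-D3(BJ)/ma-def2-SVP (with p functions on hydrogen) in a conductor-like polarizable continuum model of water was 4.2 kcal/mol too low.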